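The groups flanking each moving bond come first, as the drawings give them. The structures and energies were obtained with a neural network potential named OrbMol v2. Compound P, `Cc1cc(O)ccc1-c1c2nc[cH:1][c:6](-[c:4]3[c:3]([F:8])cc(F)c[cH:5]3)[c:7]2cc[n+]1[O-]`, has its moving part at C4-C6, the bond from a fluorinated benzene ring to a fused bicyclic core whose ring nitrogen carries an oxygen, with a methylated phenol ring attached further along that core. The step, each time, is the passage of two joined aromatic rings through a common plane. Next to the axis of compound P, C3 bears a fluorine, C5 bears a hydrogen, C7 belongs to a fused ring and C1 bears a hydrogen. In the flat form of compound P C3 lines up with C1, and C5 with C7. At the start the twist about C4-C6 of compound P is about 60°, at the transition state 9°, at the end about 60°. On the edge where C3 of compound P faces C1, the closest contact at the saddle point is F8···H1 at 1.95 Å.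

Compound Q, `FC(F)(F)c1cc2[nH]nc[c:13]2[c:10](-[c:11]2[cH:9]cnc[c:16]2[F:14])[cH:15]1`, turns at C11-C10, the bond from a fluoropyridine ring to an indazole whose benzene ring also carries a trifluoromethyl group. Next to the axis of compound Q, C16 bears a fluorine, C9 bears a hydrogen, C13 belongs to a fused ring and C15 bears a hydrogen. Going through the plane brings C16 of compound Q past C15 and C9 past C13. The angle between the two ring planes of compound Q goes from about 45° at the start to 0° in the transition structure and to about 45° at the end. At the transition state, where C16 of compound Q meets C15, F14···H15 is down to 1.99 Å.

Compound R, `O=C(Nc1ccc(Oc2ccnc3[nH]ccc23)c(F)c1)c1cc2ccc[n:17][c:22]2[n:23](-[c:24]2[cH:18]cc(Br)c[c:21]2F)[c:19]1=O`, has a nitrogen at one end of its axis: N23-C24 ties a benzene ring carrying bromine and fluorine to the ring nitrogen of a fused pyridone. That pyridone also carries an amide arm, which ends in an aryl ether. Next to the axis of compound R, C21 bears a fluorine, C18 bears a hydrogen, C22 belongs to a fused ring and C19 bears a carbonyl oxygen. At the saddle point C22 of compound R faces C18 and C19 faces C21. The twist of one ring against the other of compound R reads 11° at the saddle, against about 85° at the start and about 90° at the end. On the edge where C22 of compound R faces C18, the closest contact at the saddle point is N17···H18 at 2.19 Å.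

In each drawing the axis joins a single ring to a fused system, and the outer groups, namely the phenol ring, the trifluoromethyl group and the amide arm, sit away from the moving bond. Every bond stays in place along the way, and the start and the end have the same drawing. How, then, do the barriers to this turn rank, and which molecule pays most for the passage? The potential imitates ωB97M-V in def2-TZVPD. The profile of each molecule runs from the start through the saddle point to the end. Counting starts at the starting minimum, in gas-phase electronic energy. The first profile has a saddle point 15.0 kcal/mol above the start for compound P. The other profiles give a climb of 5.8 kcal/mol to the saddle point for compound Q and a climb of 25.8 kcal/mol to the saddle point for compound R. One starting conformer of each molecule was followed. The end of compound P lies at 0.1 kcal/mol against the start, which counts as level. The end minus the start of compound Q comes to 0.0 kcal/mol, and the two count as level. Each molecule has a single computed saddle point here, and others may exist. The end of compound R lies at 0.0 kcal/mol against the start, which counts as level. From the lowest barrier to the highest the order is compound Q, compound P, compound R. Each value belongs to its own scaffold, with its own flanking groups and its own fused core. These are different molecules, so a gap in barrier need not come from the axis alone.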